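In the drawn step `O=[C:3]([CH:5]=[N+:2]=[N-:9])[CH2:1]Cc1ccccc1>>[N:9]#[N:2].O=[C:3]=[CH:5][CH2:1]Cc1ccccc1`, C3 carries the carbonyl oxygen, C5 carries one hydrogen and the diazo group, and C1 is a methylene carbon joined to a second methylene carbon that bears the phenyl ring.

As drawn, from left to right, this step is a Wolff rearrangement.

The reactant `[N-:9]=[N+:2]=[CH:5][C:3](=O)[CH2:1]Cc1ccccc1` is an open-chain diazo ketone in which C3 stands between C1 and C5. Its diazo group runs from C5 through N2, which has the formal positive charge, to N9, which has the formal negative charge. The product side holds two separate molecules. One is dinitrogen, `[N:9]#[N:2]`, made up of N2 and N9 and free of formal charges. The other is the ketene `O=[C:3]=[CH:5][CH2:1]Cc1ccccc1`, an open chain in which C3 is bonded to the oxygen and to C5 alone, and C5 bears one hydrogen and C1. The new single bond is C1-C5. C1-C3 is gone, and C1 passes from C3 to C5, taking the phenyl-bearing chain with it. C5-N2 is gone as well. C3-C5 rises to a double bond. N2-N9, drawn double in the reactant, is drawn triple in dinitrogen.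

The geometries come from B3LYP-D3(BJ)/def2-SVP and stay the same at both levels; electronic energies in the gas phase are used throughout; each reaction energy is taken between the separate, relaxed molecules of the two sides.

At B3LYP-D3(BJ)/def2-SVP this step's reaction energy is -20.9 kcal/mol; at B3LYP-D3(BJ)/def2-TZVP it is -26.9 kcal/mol, a shift of -6.0 kcal/mol.

For this class (110 counted steps), shifts run from -6.4 kcal/mol to -5.3 kcal/mol in eight cases of ten, with a median of -5.9 kcal/mol; this step, one of those counted, lies inside that span.

With a further step of this class in hand, the estimate of the reaction energy at B3LYP-D3(BJ)/def2-TZVP is the value at B3LYP-D3(BJ)/def2-SVP less 5.9 kcal/mol, allowing 0.6 kcal/mol (how far that span reaches from its median); the margin is on the shift between the two levels alone, not on how accurate either level is.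

For this step the rule yields -20.9 kcal/mol less 5.9 kcal/mol, that is -26.8 kcal/mol; the value computed at B3LYP-D3(BJ)/def2-TZVP is -26.9 kcal/mol; the two values lie 0.1 kcal/mol apart, inside the margin.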